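We have two bonds to break in `Cl[C:2]1=[C:5](Cl)[C:1](=[O:9])[C:3](=[O:10])[O:6]1>>[O+:10]#[C-:3].Cl[C:2](=[O:6])[C:5](Cl)=[C:1]=[O:9]`: O6-C3 and C3-C1. The step drawn here, read from left to right, is a loss of carbon monoxide from a furan-2,3-dione to an alpha-oxoketene. The ring as drawn has five atoms, C1, C2, C3, C5 and O6, and both bonds that break run to C3, so C3 leaves the ring with O10 as carbon monoxide. On the side of the open chain, O6-C2 rises to a double bond and C1-C5 rises to a double bond, while C5-C2 drops to a single bond. C3-O10 is drawn double on the left and triple on the right.

How high is the saddle point between these two sides, how far apart do the two sides lie, and how far does each number differ from level to level? The saddle point and the minima on both sides are optimised at B3LYP-D3(BJ)/def2-SVP, and each other level we name is a single point on those geometries. Energies are given in electronic energy at B3LYP-D3(BJ)/def2-SVP in the gas phase, unless something else is named, and a barrier is counted from the reactant at its lowest located minimum.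

For this saddle point the calculation gives a barrier in electronic energy above the reactant at its lowest located minimum at B3LYP-D3(BJ)/def2-SVP in the gas phase that comes to 21.6 kcal/mol. Across the two sides of the step we have a reaction energy of 11.8 kcal/mol in electronic energy between the separate, relaxed molecules of the two sides at B3LYP-D3(BJ)/def2-SVP in the gas phase.

Now we hold those geometries and walk through the other levels, one functional after another, then one basis set after another. Our first single point carries a barrier in electronic energy above the reactant at its lowest located minimum at B3LYP/6-31G(d)//B3LYP-D3(BJ)/def2-SVP in the gas phase that comes to 21.2 kcal/mol. For the two sides we write down a reaction energy of 9.6 kcal/mol in electronic energy between the separate, relaxed molecules of the two sides at B3LYP/6-31G(d)//B3LYP-D3(BJ)/def2-SVP in the gas phase. Going from B3LYP-D3(BJ)/def2-SVP to B3LYP/6-31G(d)//B3LYP-D3(BJ)/def2-SVP, in electronic energy in the gas phase, moves the barrier, counted from the reactant at its lowest located minimum, by 0.4 kcal/mol, which counts as about the same.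

Our next single point brings a barrier in electronic energy above the reactant at its lowest located minimum at PBE0-D3(BJ)/def2-SVP//B3LYP-D3(BJ)/def2-SVP in the gas phase that comes to 27.9 kcal/mol. Beside it on the board goes a reaction energy of 20.4 kcal/mol in electronic energy between the separate, relaxed molecules of the two sides at PBE0-D3(BJ)/def2-SVP//B3LYP-D3(BJ)/def2-SVP in the gas phase. Going from B3LYP-D3(BJ)/def2-SVP to PBE0-D3(BJ)/def2-SVP//B3LYP-D3(BJ)/def2-SVP, in electronic energy in the gas phase, raises the barrier, counted from the reactant at its lowest located minimum, by 6.3 kcal/mol.

Third on the board stands a barrier in electronic energy above the reactant at its lowest located minimum at ωB97X-D/def2-SVP//B3LYP-D3(BJ)/def2-SVP in the gas phase that comes to 26.2 kcal/mol. With it we note a reaction energy of 13.4 kcal/mol in electronic energy between the separate, relaxed molecules of the two sides at ωB97X-D/def2-SVP//B3LYP-D3(BJ)/def2-SVP in the gas phase. Going from B3LYP-D3(BJ)/def2-SVP to ωB97X-D/def2-SVP//B3LYP-D3(BJ)/def2-SVP, in electronic energy in the gas phase, raises the barrier, counted from the reactant at its lowest located minimum, by 4.6 kcal/mol.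

The same functional with the remaining basis set closes our round, and there we find a barrier in electronic energy above the reactant at its lowest located minimum at ωB97X-D/6-311+G(d,p)//B3LYP-D3(BJ)/def2-SVP in the gas phase that comes to 23.0 kcal/mol. For the two sides the board takes a reaction energy of 7.6 kcal/mol in electronic energy between the separate, relaxed molecules of the two sides at ωB97X-D/6-311+G(d,p)//B3LYP-D3(BJ)/def2-SVP in the gas phase. Going from B3LYP-D3(BJ)/def2-SVP to ωB97X-D/6-311+G(d,p)//B3LYP-D3(BJ)/def2-SVP, in electronic energy in the gas phase, raises the barrier, counted from the reactant at its lowest located minimum, by 1.4 kcal/mol.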